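`CO[C:4]([O:2][C@H:3](c1cccc(Cl)c1)[CH:6]=[CH2:7])=[CH2:8]`

The carbon C3 of `CO[C:4]([O:2][C@H:3](c1cccc(Cl)c1)[CH:6]=[CH2:7])=[CH2:8]` carries the chlorophenyl ring, the oxygen O2 and the alkene carbon C6, whose partner is the methylene end C7. O2 is joined to C4, and C4 bears a methoxy group and a second methylene end, C8. Reading along C8, C4, O2, C3, C6 and C7 gives a chain of six atoms with a double bond at each end.

Which bonds have to change? The step as drawn is `CO[C:4]([O:2][C@H:3](c1cccc(Cl)c1)[CH:6]=[CH2:7])=[CH2:8]>>CO[C:4](=[O:2])[CH2:8][CH2:7]/[CH:6]=[CH:3]/c1cccc(Cl)c1`. C8-C7 forms, closing the link between the two methylene ends. O2-C3 breaks. C4-O2 rises to a double bond, the carbonyl of the ester group. C3-C6 rises to a double bond as well, while C8-C4 and C6-C7 each drop to a single bond.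

By what do the paths differ, if the bonds are the same? They differ by name. The E-alkene is `COC(=O)CC/C=C/c1cccc(Cl)c1` and the Z-alkene is `COC(=O)CC/C=C\c1cccc(Cl)c1`. The reacting atoms form a ring of six atoms at the transition state, and at that saddle point they lie roughly as in the chair form or the boat form of cyclohexane. Each alkene has a path of each shape. That makes four rivals: the chair E-alkene path, the boat E-alkene path, the chair Z-alkene path and the boat Z-alkene path.

What would one expect from the structures alone? A chair should lie below a boat. The forecaster reasoned that a boat would suffer eclipsing along the forming and breaking bonds. It reasoned that the chlorophenyl ring on C3 would strongly prefer the pseudo-equatorial position, which would deliver the E-alkene. The forecaster judged that a pseudo-axial ring giving the Z-alkene would carry a penalty in the chair. The forecaster thought that the boat penalty would weigh less than that one, and that the boat Z-alkene path would compound both. The forecaster expected that the barriers would rise from the chair E-alkene path through the boat E-alkene path and the chair Z-alkene path to the boat Z-alkene path.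

Unless something else is named, an energy here is an electronic energy at ωB97M-V/def2-TZVP on geometries from B3LYP-D3(BJ)/def2-SVP in the gas phase, and a barrier is counted from the reactant at its lowest located minimum. The blind forecast that the barriers would rise in the order the chair E-alkene path, the boat E-alkene path, the chair Z-alkene path and the boat Z-alkene path holds: in rising order of the barrier in electronic energy above the reactant at its lowest located minimum at ωB97M-V/def2-TZVP//B3LYP-D3(BJ)/def2-SVP in the gas phase: the chair E-alkene path, 22.9 kcal/mol; the boat E-alkene path, 25.0 kcal/mol; the chair Z-alkene path, 26.4 kcal/mol; the boat Z-alkene path, 27.8 kcal/mol.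

What do the four saddle points look like? Start with the distances. For the forming bond, in rising order of the length of C8-C7 at the transition state: the chair Z-alkene path, 2.61 Å, and the chair E-alkene path, 2.63 Å, and the boat Z-alkene path, 2.64 Å, about the same; the boat E-alkene path, 2.78 Å. On the breaking side, the chair saddle points show an O2-C3 distance of 1.87 Å at the transition state of the chair E-alkene path and an O2-C3 distance of 1.87 Å at the transition state of the chair Z-alkene path. The boat saddle points show an O2-C3 distance of 1.88 Å at the transition state of the boat E-alkene path and an O2-C3 distance of 1.89 Å at the transition state of the boat Z-alkene path.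

How far has each bond come? Bond orders are Wiberg bond orders in the IAO basis, at B3LYP-D3(BJ)/def2-SVP. For the chair leading to the E-alkene, C8-C7 stands at 19% of its change in bond order at the transition state of the chair E-alkene path, and O2-C3 stands at 49% of its change in bond order. Next comes its boat partner: C8-C7 stands at 15% of its change in bond order at the transition state of the boat E-alkene path, and O2-C3 stands at 48% of its change in bond order. Among the saddle points leading to the Z-alkene, C8-C7 stands at 18% of its change in bond order at the transition state of the chair Z-alkene path, and O2-C3 stands at 47% of its change in bond order. The remaining one has the same kind of profile: C8-C7 stands at 19% of its change in bond order at the transition state of the boat Z-alkene path, and O2-C3 stands at 50% of its change in bond order. The transition state is early in all four paths.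

What separates the rivals in energy? Take the pair that shares the E-alkene. The barrier in electronic energy above the reactant at its lowest located minimum at ωB97M-V/def2-TZVP//B3LYP-D3(BJ)/def2-SVP in the gas phase of the chair E-alkene path lies 2.1 kcal/mol below that of the boat E-alkene path. The chair E-alkene path is favoured over the boat E-alkene path, of the paths computed. Now take the two chairs. The barrier in electronic energy above the reactant at its lowest located minimum at ωB97M-V/def2-TZVP//B3LYP-D3(BJ)/def2-SVP in the gas phase of the chair Z-alkene path lies 3.5 kcal/mol above that of the chair E-alkene path. The four paths as a whole show a range of 4.9 kcal/mol between the lowest and the highest value of the barrier in electronic energy above the reactant at its lowest located minimum at ωB97M-V/def2-TZVP//B3LYP-D3(BJ)/def2-SVP in the gas phase in the series.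

That leaves the two ends of the reaction. In rising order of the reaction energy in electronic energy between the separate, relaxed molecules of the two sides at ωB97M-V/def2-TZVP//B3LYP-D3(BJ)/def2-SVP in the gas phase: the boat E-alkene path, -38.0 kcal/mol, and the chair E-alkene path, -38.0 kcal/mol, about the same; the chair Z-alkene path, -36.1 kcal/mol, and the boat Z-alkene path, -35.3 kcal/mol, about the same.

Does the reaction energy go along with the barrier here?

Among the four paths, in every pair that differs in both, the lower barrier in electronic energy above the reactant at its lowest located minimum at ωB97M-V/def2-TZVP//B3LYP-D3(BJ)/def2-SVP in the gas phase goes with the lower reaction energy between the separate, relaxed molecules of the two sides; in two further pairs the barrier differs though the reaction energy does not.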